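Here is the problem as it is set. We have the step `C1[C@H]([C@@H:6]2[O:2][CH2:7]2)[N:5]=[CH:4]1>>C1[C@H]2[N:5]([CH2:4]1)[C@H:6]2[CH:7]=[O:2]`, one molecule going to one molecule. How high is the barrier? And which of the two breaking bonds, O2-C6 or C7-H7, is further along at the transition state? On the convention: energies are given in electronic energy with zero-point energy at B97-D3/def2-mSVP in the gas phase, unless something else is named, and a barrier is counted from the reactant as the data set optimised it. The saddle point and the energies at B97-D3/def2-mSVP come from the data set of Grambow, Pattanaik and Green, which checked that the motion of the imaginary mode fits the bonds that change and reports no path followed down from the saddle point; ours, on the data set's geometries, are the bond orders, the charges and any energy named at B3LYP-D3(BJ)/def2-SVP. The data set lists this step in the opposite direction: the side told here as the reactant is the one that it lists as the product, and the barrier told here is counted from the data set's own energies of the saddle point and of that side.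

Let us read the drawing. The reactant `[CH:4]1=[N:5][C@@H]([C@H:6]2[CH2:7][O:2]2)C1` is a four-membered ring that holds the double bond C4-N5, and the ring carbon next to N5 carries an epoxide made of C6, O2 and C7. The product `[O:2]=[CH:7][C@H:6]1[C@H]2C[CH2:4][N:5]21` has an aldehyde group at C7 and a nitrogen shared by two small rings. Comparing the two drawings, we list what changes. O2-C6 breaks, which opens the epoxide. C6-N5 forms, which closes a three-membered ring on nitrogen. C7-H7 breaks and C4-H7 forms, so one hydrogen is handed from the epoxide carbon to the imine carbon. C4-N5 drops to a single bond, and O2-C7 rises to a double bond. The reacting atoms C7, H7, C4, N5, C6 and O2 make a ring of six atoms at the transition state.

What would one say with the structures alone? The forecaster reasoned that the imine nitrogen is a weak nucleophile that must close a very small ring onto a carbon tied into the epoxide. It thought that the hydrogen has to reach C4 through a poorly aligned geometry, and that the imine carbon is not a strong electrophile without activation. The forecaster judged that negative charge building on oxygen would be only partly offset by the forming carbonyl group, and that the product would give little thermodynamic help. The forecaster concluded that the barrier should stand well above usual pericyclic values. For the hydrogen, it expected a roughly even transfer with the breaking bond shorter than the forming one, because it thought that carbonyl formation would come behind the nitrogen attack.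

Now the height. The calculation gives a barrier of 53.2 kcal/mol in electronic energy with zero-point energy at B97-D3/def2-mSVP in the gas phase (above the reactant as the data set optimised it). On that height: the blind forecast of 55.0 kcal/mol for the barrier in electronic energy with zero-point energy at B97-D3/def2-mSVP in the gas phase (above the reactant as the data set optimised it) lies 1.8 kcal/mol over the calculated value and counts as a hit. For the balance of the two sides the calculation gives a reaction energy of -9.0 kcal/mol in electronic energy with zero-point energy at B97-D3/def2-mSVP in the gas phase (between the two sides as the data set optimised them). For the way back we get a reverse barrier in electronic energy with zero-point energy at B97-D3/def2-mSVP in the gas phase (above the product as the data set optimised it) that comes to 62.2 kcal/mol.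

Next, what does the saddle point look like? The geometry there shows C7-H7 at 1.21 Å and O2-C6 at 2.14 Å and C4-H7 at 1.75 Å and C6-N5 at 1.85 Å at the transition state. For reference, the calculation gives a C7-H7 distance of 1.09 Å in the reactant as the data set optimised it and an O2-C6 distance of 1.44 Å. On the breaking bond to hydrogen: the blind forecast of 1.30 Å for C7-H7 at the transition state is 0.09 Å longer than the calculated value and counts as a hit. On the forming bond to hydrogen: the forecast of 1.45 Å for C4-H7 is 0.30 Å shorter than the calculated value.

Distances of different kinds of bond are awkward to set against each other, and we turn to bond orders. A word on what they are: the bond orders are of Wiberg's kind, in the IAO basis and the charges are IAO charges, at B3LYP-D3(BJ)/def2-SVP on the data set's geometries. For the two breaking bonds, the bond order of C7-H7 at the transition state, 0.70, is larger than that of O2-C6, 0.33. As shares of each bond's own change: O2-C6 stands at 70% of its change in bond order at the transition state, and C7-H7 stands at 26% of its change in bond order. That is the comparison we were asked for: at the transition state, O2-C6 is further along than C7-H7. On the forming side, the bond order of C6-N5 at the transition state, 0.46, is larger than that of C4-H7, 0.19, and C6-N5 is further along than C4-H7 at the transition state. What of the oxygen that is being released from C6? The calculation gives a charge of -0.41 e on O2 in the reactant as the data set optimised it and a charge of -0.51 e on O2 at the transition state. For the four bonds as a set, on average the four forming and breaking bonds stand at 41% of their change in bond order, and the saddle point is central.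

Answer: a barrier of 53.2 kcal/mol in electronic energy with zero-point energy at B97-D3/def2-mSVP in the gas phase (above the reactant as the data set optimised it); O2-C6 further along than C7-H7 at the transition state.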